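Start with what the drawing can vouch for. The ring `CO[c:2]1[cH:5][cH:3][cH:7]o1` carries a methoxy group on C2, one of the two ring carbons that take a new bond; the other, C7, bears only hydrogen. The aldehyde `[O:6]=[CH:8]CF` has a fluorine on the carbon next to the carbonyl carbon C8, and `O=CCc1ccoc1` has a 3-furyl group at that same place. The step as drawn for the fluoro member is `CO[c:2]1o[cH:7][cH:3][cH:5]1.FC[CH:8]=[O:6]>>CO[C@:2]12O[C@H:7]([CH:3]=[CH:5]1)[O:6][C@H:8]2CF`. C2-C8 forms and C7-O6 forms in the same step. In both members the reacting atoms form a ring of six atoms at an exo transition state. The change stands on no atom that gains a bond: it sits on the carbon next to C8, and C2, C7 and O6 are drawn alike in both members.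

What should a group at that place do to the barrier? The forecaster reasoned that fluorine would pull electron density through the sigma framework and make the aldehyde a better acceptor for the furan. The forecaster thought the 3-furyl group on its methylene would do nothing to activate the carbonyl. The forecaster concluded that the fluoro member would have the lower barrier and gave a size for that gap.

Here the level is ωB97M-V/def2-TZVP//B3LYP-D3(BJ)/def2-SVP in the gas phase, energies are told in electronic energy and a barrier is measured from the separated molecules, save where something else is named. The blind forecast that the fluoro member would have the lower barrier holds: the barrier in electronic energy above the separated molecules at ωB97M-V/def2-TZVP//B3LYP-D3(BJ)/def2-SVP in the gas phase for the 3-furyl member, 24.9 kcal/mol, is higher than that for the fluoro member, 23.4 kcal/mol. As to the size of the gap, the blind forecast of 2.5 kcal/mol for the gap by which the fluoro member would lie below the other, both barriers taken in electronic energy above the separated molecules at ωB97M-V/def2-TZVP//B3LYP-D3(BJ)/def2-SVP in the gas phase, came out 1.0 kcal/mol too large, which counts as a hit. For the pair as computed, the barrier in electronic energy above the separated molecules at ωB97M-V/def2-TZVP//B3LYP-D3(BJ)/def2-SVP in the gas phase of the fluoro member lies 1.5 kcal/mol below that of the 3-furyl member. How far does that hang on the level of the geometry? The barrier in electronic energy above the separated molecules at B3LYP-D3(BJ)/def2-SVP in the gas phase for the 3-furyl member, 22.4 kcal/mol, is higher than that for the fluoro member, 20.2 kcal/mol.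

That leaves the structures. What differs between the two transition states? The terms need fixing before any length or charge is trusted: the bond orders are of Wiberg's kind, in the IAO basis and the charges are IAO charges, at B3LYP-D3(BJ)/def2-SVP. The change stands next to C8. The next bond to ask about is C2-C8. C2-C8 at the transition state of the 3-furyl member, 1.88 Å, is shorter than that bond at the transition state of the fluoro member, 1.93 Å. And the bond that closes on O6? C7-O6 at the transition state of the 3-furyl member, 2.06 Å, is longer than that bond at the transition state of the fluoro member, 1.95 Å. Within the 3-furyl member, which of the two has come further? C2-C8 is further along than C7-O6 at the transition state of the 3-furyl member. Where on the path do the two structures stand? The transition state is central in both members.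

The carbonyl atoms need checking too. The charge on C8 at the transition state of the fluoro member, 0.09 e, is more negative than that at the transition state of the 3-furyl member, 0.14 e, and the charge on O6 at the transition state of the 3-furyl member, -0.50 e, is more negative than that at the transition state of the fluoro member, -0.47 e. What of the two ring carbons that take the new bonds? The two members are about the same in the charge on C2 and the charge on C7, all at the transition state. And where does each member end? The reaction energy in electronic energy between the separate, relaxed molecules of the two sides at ωB97M-V/def2-TZVP//B3LYP-D3(BJ)/def2-SVP in the gas phase for the 3-furyl member, -2.3 kcal/mol, is higher than that for the fluoro member, -3.6 kcal/mol.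

Of the two forming bonds, which distance at the transition state goes along with the barrier here?

In this pair the lower barrier in electronic energy above the separated molecules at ωB97M-V/def2-TZVP//B3LYP-D3(BJ)/def2-SVP in the gas phase goes with the shorter C7-O6 distance at the transition state.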